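In `O=[C:5]1[CH2:7][C@@H:1](c2cccc(Cl)c2)[O:9]1>>O=[C:5]=[CH2:7].Clc1cccc([CH:1]=[O:9])c1`, the groups can be read directly from the drawing: C1 bears a meta-chlorophenyl ring and one hydrogen, its neighbour C7 is an unsubstituted methylene, C5 is the carbonyl carbon of the lactone, and O9 is the ring oxygen that links C5 to C1. The step drawn here, read from left to right, is a [2+2] cycloreversion of a beta-lactone to a ketene and a carbonyl compound.

The reactant `O=[C:5]1[CH2:7][C@@H:1](c2cccc(Cl)c2)[O:9]1` has a four-membered ring made up of C5, C7, C1 and O9, held by the bonds C7-C5, C7-C1, C1-O9 and O9-C5. The carbonyl oxygen on C5 stands outside this ring. C1 is the one stereocentre of the molecule, and its configuration is marked in the drawing. The chlorine sits on the aryl ring, meta to the carbon joined to C1, and no bond of that aryl ring is among those that change.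

Two bonds break, C7-C1 and O9-C5, and these two share no atom. C7-C5 rises to a double bond, and C1-O9 rises to a double bond. The four-membered ring is gone, and one molecule has become two. The first is the ketene `[CH2:7]=[C:5]=O`, in which C5 bears the carbonyl oxygen and a double bond to C7, now a terminal methylene. The second is the aldehyde `[O:9]=[CH:1]c1cccc(Cl)c1`, in which C1 bears the aryl ring, its hydrogen and a double bond to O9, and is no longer a stereocentre.

Barriers from the reactant at its lowest located minimum, in electronic energy, in the gas phase, on geometries optimised at B3LYP-D3(BJ)/def2-SVP. The barrier of this step: 52.7 kcal/mol at M06-2X/def2-TZVP; 53.6 kcal/mol at ωB97M-V/def2-TZVP; the move, +0.9 kcal/mol. The class's own record, 164 steps computed alike: a median move of +0.7 kcal/mol, eight of ten from +0.1 kcal/mol to +1.6 kcal/mol: this step lies inside that span. The barrier at M06-2X/def2-TZVP with the class's median added came within 0.9 kcal/mol of the barrier at ωB97M-V/def2-TZVP in eight of ten or more of these steps: allow for as much on a next step of the class. On this step itself 52.7 kcal/mol with the median added gives 53.4 kcal/mol, 0.2 kcal/mol from the 53.6 kcal/mol at ωB97M-V/def2-TZVP: within that allowance; with nothing added the two barriers lie 0.9 kcal/mol apart; this step is itself among the 164 steps counted.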